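I start with what is drawn. The reactant `O=[N+]([O-])c1cccc([C@H:2]2[CH:5]=[CH:3][CH2:8][S@@:1](=O)[O:9]2)c1` is a ring of six atoms: S1, O9, C2, C5, C3 and C8. C2 carries an aryl ring with a nitro group, and C2 is also bonded to the ring oxygen O9. C8 is a methylene group bonded to S1. S1 carries a second oxygen outside the ring. C5 and C3 share the ring double bond.

The step I have to judge is `O=[N+]([O-])c1cccc([C@H:2]2[CH:5]=[CH:3][CH2:8][S@@:1](=O)[O:9]2)c1>>O=[N+]([O-])c1cccc(/[CH:2]=[CH:5]\[CH:3]=[CH2:8])c1.O=[S:1]=[O:9]`.

As drawn, from left to right, this step is a retro-hetero-Diels-Alder loss of sulfur dioxide from a sultine to a diene.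

I commit to the bookkeeping. Two bonds break: C8-S1 and C2-O9. C3-C5 drops to a single bond. C5-C2 rises to a double bond. C8-C3 rises to a double bond. O9-S1 rises to a double bond in the small product.

How high is the climb? The forecaster reasoned that six electrons would move around a pericyclic loop. It thought that no charges would need to build up. The forecaster argued that the benzylic bond C2-O9 should be weak. The aryl ring should stabilize partial radical or cationic character at C2, even with its nitro group. Sulfur dioxide should be a very good leaving fragment. The forecaster concluded that these features would lower the barrier.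

And the energy of the two sides? The forecaster reasoned that two bonds would give way to one strong sulfur-oxygen double bond and a conjugated pi system. It concluded that the step would cost energy.

Now I need real energies. The level is ωB97M-V/def2-TZVP//B3LYP-D3(BJ)/def2-SVP in the gas phase and the energies are given in electronic energy, unless something else is named; a barrier is counted from the reactant at its lowest located minimum. This step's numbers are for its exo transition state.

For this saddle point the calculation gives a barrier of 26.8 kcal/mol in electronic energy above the reactant at its lowest located minimum at ωB97M-V/def2-TZVP//B3LYP-D3(BJ)/def2-SVP in the gas phase. As for the climb, the blind forecast of 27.0 kcal/mol for the barrier in electronic energy above the reactant at its lowest located minimum at ωB97M-V/def2-TZVP//B3LYP-D3(BJ)/def2-SVP in the gas phase came out 0.2 kcal/mol too high, which counts as a hit.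

Next I keep the geometries and change only the level. Side by side, the barrier in electronic energy above the reactant at its lowest located minimum in the gas phase, always with the saddle point and the minima on both sides as optimised at B3LYP-D3(BJ)/def2-SVP, comes to 20.3 kcal/mol at B3LYP-D3(BJ)/def2-SVP, 19.2 kcal/mol at B3LYP-D3(BJ)/6-31G(d), 22.5 kcal/mol at PBE0-D3(BJ)/def2-TZVP, 27.0 kcal/mol at ωB97X-D/6-311+G(d,p) and 26.8 kcal/mol at ωB97M-V/def2-TZVP.

I take the shifts one at a time. The double-zeta Pople basis comes in here: set against B3LYP-D3(BJ)/def2-SVP, B3LYP-D3(BJ)/6-31G(d)//B3LYP-D3(BJ)/def2-SVP lowers the barrier, counted from the reactant at its lowest located minimum, by 1.1 kcal/mol, both in electronic energy in the gas phase. Then the hybrid functional: set against B3LYP-D3(BJ)/def2-SVP, PBE0-D3(BJ)/def2-TZVP//B3LYP-D3(BJ)/def2-SVP raises the barrier, counted from the reactant at its lowest located minimum, by 2.2 kcal/mol, both in electronic energy in the gas phase. Then the range-separated functional: set against B3LYP-D3(BJ)/def2-SVP, ωB97X-D/6-311+G(d,p)//B3LYP-D3(BJ)/def2-SVP raises the barrier, counted from the reactant at its lowest located minimum, by 6.8 kcal/mol, both in electronic energy in the gas phase.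

Where does the step lead? The path ends at a 4.1 kcal/mol reaction energy in electronic energy between the minima at the two ends of the path at ωB97M-V/def2-TZVP//B3LYP-D3(BJ)/def2-SVP in the gas phase. The geometry's own level gives a 6.0 kcal/mol reaction energy in electronic energy between the minima at the two ends of the path at B3LYP-D3(BJ)/def2-SVP in the gas phase. Separation brings a 7.0 kcal/mol reaction energy in electronic energy between the separate, relaxed molecules of the two sides at ωB97M-V/def2-TZVP//B3LYP-D3(BJ)/def2-SVP in the gas phase. The blind forecast of 8.0 kcal/mol for the reaction energy in electronic energy between the separate, relaxed molecules of the two sides at ωB97M-V/def2-TZVP//B3LYP-D3(BJ)/def2-SVP in the gas phase came out 1.0 kcal/mol too high, which counts as a hit.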